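`CC[CH:9]=[N+:7]=[N-:3].C1[CH:1]=[CH:4]1`

We start with the ring in which the bonds change: at the saddle point the reacting atoms C9, N7, N3, C4 and C1 close a ring of five. Let us draw the two molecules side by side, `CC[CH:9]=[N+:7]=[N-:3]` and `C1[CH:1]=[CH:4]1`. In the diazo compound C9 carries the ethyl group and a hydrogen, N7 has the formal positive charge and the terminal N3 the negative one. In the other molecule C1 and C4 share the double bond of a three-membered carbon ring. The product we write as `CC[C@@H:9]1[N:7]=[N:3][C@@H:4]2C[C@H:1]12`.

What has to happen? C9-C1 forms, and N3-C4 forms as well. C9-N7 drops to a single bond, and C1-C4 drops to a single bond, while the small carbon ring stays intact and ends up fused to the new one. Both formal charges are gone in the product.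

The saddle point and the minima on both sides of it are optimised at B3LYP-D3(BJ)/def2-SVP, and every other level we mention is a single point on those structures. So we have questions for the board. How high is the barrier at the level of the optimisation? How far does that number differ when we re-evaluate the energy at each of the other four levels?

Before any energy we fix our convention: unless something else is named, an energy here is an electronic energy at B3LYP-D3(BJ)/def2-SVP in the gas phase, and a barrier is counted from the separated molecules.

We take the shifts before the barriers, and we keep the order of the names. With the plain form of the same functional and a Pople basis set, going from B3LYP-D3(BJ)/def2-SVP to B3LYP/6-31G(d)//B3LYP-D3(BJ)/def2-SVP, in electronic energy in the gas phase, raises the barrier, counted from the separated molecules, by 5.4 kcal/mol. We keep that basis set and change the functional: going from B3LYP-D3(BJ)/def2-SVP to M06-2X/6-31G(d)//B3LYP-D3(BJ)/def2-SVP, in electronic energy in the gas phase, raises the barrier, counted from the separated molecules, by 1.3 kcal/mol. Now the two triple-zeta levels. For one of them, going from B3LYP-D3(BJ)/def2-SVP to PBE0-D3(BJ)/def2-TZVP//B3LYP-D3(BJ)/def2-SVP, in electronic energy in the gas phase, moves the barrier, counted from the separated molecules, by 1.0 kcal/mol, which counts as about the same. For the other, going from B3LYP-D3(BJ)/def2-SVP to ωB97M-V/def2-TZVP//B3LYP-D3(BJ)/def2-SVP, in electronic energy in the gas phase, raises the barrier, counted from the separated molecules, by 3.2 kcal/mol.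

Now we write the barriers themselves in one column, in that same order of levels: the barrier in electronic energy above the separated molecules in the gas phase, always with the saddle point and the minima on both sides as optimised at B3LYP-D3(BJ)/def2-SVP, comes to 4.4 kcal/mol at B3LYP-D3(BJ)/def2-SVP, 9.8 kcal/mol at B3LYP/6-31G(d), 5.8 kcal/mol at M06-2X/6-31G(d), 5.4 kcal/mol at PBE0-D3(BJ)/def2-TZVP and 7.6 kcal/mol at ωB97M-V/def2-TZVP.

What about the other side of the step? With the optimisation's own energies we find a -61.5 kcal/mol reaction energy in electronic energy between the separate, relaxed molecules of the two sides at B3LYP-D3(BJ)/def2-SVP in the gas phase. The second entry of this column is a -59.3 kcal/mol reaction energy in electronic energy between the separate, relaxed molecules of the two sides at B3LYP/6-31G(d)//B3LYP-D3(BJ)/def2-SVP in the gas phase. Below it we write a -69.8 kcal/mol reaction energy in electronic energy between the separate, relaxed molecules of the two sides at M06-2X/6-31G(d)//B3LYP-D3(BJ)/def2-SVP in the gas phase. Then comes a -68.1 kcal/mol reaction energy in electronic energy between the separate, relaxed molecules of the two sides at PBE0-D3(BJ)/def2-TZVP//B3LYP-D3(BJ)/def2-SVP in the gas phase. The column closes with a -67.3 kcal/mol reaction energy in electronic energy between the separate, relaxed molecules of the two sides at ωB97M-V/def2-TZVP//B3LYP-D3(BJ)/def2-SVP in the gas phase.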